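A: What could the forecaster see? The two drawn structures, the list of changing bonds, the level and the medium. It saw no number of the calculation.

B: Then let us read the structures ourselves. The reactant is `[H]/N=[C:1]1\[NH:3][CH:8]1[C:6](=C)C`. C1, N3 and C8 make a ring of three atoms. C1 bears an exocyclic imine nitrogen, and C8 bears the isopropenyl group through C6.

A: And the product is `[H]/N=[C:1]([C:6](=C)C)\[CH:8]=[N:3]\[H]`, an open chain. C6-C8 breaks. C1-N3 breaks. C1-C6 forms. In the drawn structures C8-N3 rises to a double bond.

B: So the four reacting atoms, C1, N3, C8 and C6, form a ring of four at the saddle point. How did the forecaster reason toward a barrier?

A: The forecaster reasoned that opening the small ring into a conjugated chain should put the product below the reactant. It thought that the pi system of the migrating alkenyl group could stabilise a bridging arrangement between its old and its new carbon partner. It also thought that the imine nitrogen on C1 could take up electron density as the ring's carbon-nitrogen bond lengthens. The forecaster argued that giving up two single bonds in one event should nevertheless be costly, and it expected the migrating carbon to have to sit over a short edge.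

B: And the geometry?

A: The forecaster reasoned that the energy released should pull the transition state toward the reactant side. It argued that a bridging C6 would require both breaking bonds to be stretched, and it expected C1-N3 to be the longer of the two. The forecaster concluded that the transition state would be central.

B: Now the saddle point itself. What distances appear there?

A: The calculation gives C6-C8 at 1.75 Å and C1-N3 at 2.42 Å and C1-C6 at 2.10 Å at the transition state.

B: Distances alone do not say what share of a bond remains. What do bond order and charge mean in what comes next?

A: A word on definitions: charges are IAO charges and bond orders are Wiberg bond orders in the IAO basis, at B3LYP-D3(BJ)/def2-SVP on the data set's geometries. The calculation then gives a bond order of 0.58 for C6-C8 at the transition state, a bond order of 0.21 for C1-N3 and a bond order of 0.31 for C1-C6. For the bond inside the old ring that stays, it gives a bond order of 1.38 for C8-N3.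

B: How far has each changing bond come?

A: On the two breaking bonds: C6-C8 has made 42% of its change in bond order, and C1-N3 has made 83% of its change in bond order. On the forming bond: C1-C6 has made 30% of its change in bond order. On the mean: the three forming and breaking bonds have made 52% of their change in bond order on average.

B: Which comparisons does the calculation allow?

A: At the transition state, C1-N3 is further along than C6-C8. C1-N3 is further along than C1-C6 at the transition state.

B: Where does the charge sit?

A: The calculation finds N3 with a charge of -0.67 e at the transition state and C1 with a charge of 0.25 e.

B: Then the energies. What is the convention?

A: The convention is this: unless something else is named, an energy here is an electronic energy at B3LYP-D3/TZVP in the gas phase, and a barrier is counted from the reactant as the data set optimised it on its own. The saddle point and the energies, at B3LYP-D3/TZVP, come from the RGD1 data set, which assigned the saddle point to this reaction with a trained classifier and reports no path followed from it at a DFT level; ours, on the data set's geometries, are the bond orders and charges, at B3LYP-D3(BJ)/def2-SVP. The data set lists this step in the opposite direction: the side told here as the reactant is the one that it lists as the product, and the barrier told here is counted from the data set's own energies of the saddle point and of that side.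

B: How high is the barrier?

A: The calculation gives a barrier in electronic energy at B3LYP-D3/TZVP in the gas phase (above the reactant as the data set optimised it on its own) that comes to 60.3 kcal/mol.

B: And between the two sides?

A: The calculation gives a reaction energy in electronic energy at B3LYP-D3/TZVP in the gas phase (between the molecules of the two sides, each as the data set optimised it on its own) that comes to -22.2 kcal/mol. For the back reaction it gives an 82.5 kcal/mol reverse barrier in electronic energy at B3LYP-D3/TZVP in the gas phase (above the product as the data set optimised it on its own).

B: Now item by item. The barrier?

A: On the barrier: the blind forecast of 45.0 kcal/mol for the barrier in electronic energy at B3LYP-D3/TZVP in the gas phase (above the reactant as the data set optimised it on its own) came out 15.3 kcal/mol too low.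

B: The two breaking bonds?

A: On the carbon-carbon one: the blind forecast of 2.02 Å for C6-C8 at the transition state came out 0.27 Å too long. On the carbon-nitrogen one: the forecast of 2.15 Å for C1-N3 came out 0.27 Å too short.

B: And the position of the transition state?

A: On its position: the blind forecast that the transition state would be central holds: this is a central transition state.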